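Here is the step in front of you: `CC(=O)c1cc(C)c[n:7]c1.C[C:9](=[O:2])[O:5][OH:8]>>CC(=O)c1cc(C)c[n+:7]([O-:8])c1.C[C:9]([OH:2])=[O:5]`. The step drawn here, read from left to right, is an oxidation of a pyridine at nitrogen to its N-oxide by a peracid.

Start with the groups at the reacting atoms. What sits on N7? Two ring carbons, each bearing a hydrogen, and no further group. The pyridine is a six-membered ring with one nitrogen, and an acetyl group and a methyl group stand on the two ring carbons one place beyond those neighbours, with one ring carbon bearing hydrogen between them. Now the peracid. It holds three oxygen atoms: O2 is doubly bonded to C9, O5 is singly bonded to C9, and O8 is joined to O5 and bears H8. C9 also carries a methyl group.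

Which oxygen reaches the ring nitrogen? O8, the outer oxygen of the peroxide link. N7-O8 forms and O8-O5 breaks. And H8? O8-H8 breaks and H8-O2 forms, which places the hydrogen on the former carbonyl oxygen. What happens at C9? C9-O2 drops to a single bond, and O5-C9 rises to a double bond.

What is new in the products? N7 now bears O8 and a formal positive charge, and O8 bears a formal negative charge. The other product is acetic acid, with O5 as its carbonyl oxygen and O2 as its hydroxyl oxygen.

Gas phase, electronic energies, barriers from the separated molecules; the geometries come from B3LYP-D3(BJ)/def2-SVP. This step's barrier reads 15.5 kcal/mol at B3LYP/def2-SVP and 12.7 kcal/mol at B3LYP-D3(BJ)/def2-SVP, a move by -2.8 kcal/mol. In its class, 58 steps computed alike, the same change comes to -2.9 kcal/mol in the median and to between -5.2 kcal/mol and -2.7 kcal/mol in eight of ten: this step lies inside that span. The barrier at B3LYP-D3(BJ)/def2-SVP of a next step computed alike is estimated by its barrier at B3LYP/def2-SVP with the class's median added, give or take 2.3 kcal/mol: eight of ten or more of the steps counted came within the allowance. Left as they are, this step's two barriers are 2.8 kcal/mol apart; the median puts the sum at 12.6 kcal/mol, a distance of 0.1 kcal/mol: within the allowance. None of the 58 steps counted is this step.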